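The 4-fluorophenyl member is drawn as `C[SiH2:7][CH2:1]/[CH:9]=[CH:4]/c1ccc(F)cc1>>C[SiH2:7][C@H:4](c1ccc(F)cc1)[CH:9]=[CH2:1]`, and the propanoyl member as `CCC(=O)/[CH:4]=[CH:9]/[CH2:1][SiH2:7]C>>CCC(=O)[C@H:4]([CH:9]=[CH2:1])[SiH2:7]C`. One class holds both reactions shown: taken from left to right as drawn, either one is a 1,3-silyl shift of an allylsilane.

Both members share a chain of three carbons, C1, C9 and C4, and a methylsilyl group whose silicon is labelled Si7. On the left-hand side of each reaction, Si7 is bonded to the methylene carbon C1, and C9 and C4 are the two carbons of the double bond. On the right-hand side, Si7 is bonded to C4, which is also bonded to C9 and one hydrogen, and C1 is the terminal methylene carbon of a vinyl group. The Si7-C4 bond is new on the right-hand side, and the Si7-C1 bond is gone. C1-C9 rises to a double bond, and C9-C4 drops to a single bond. The one group that changes from member to member is the group on C4: a 4-fluorophenyl ring in the 4-fluorophenyl member, a propanoyl group in the propanoyl member. On both sides of each reaction this group is bonded directly to C4, an atom whose bonds change. On the left-hand side it stands on a carbon of the double bond; on the right-hand side it shares C4 with Si7. The atom attached to C4 is a ring carbon in the 4-fluorophenyl member and the carbonyl carbon in the propanoyl member.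

At neither level is a structure relaxed again: reactants and products stand as optimised at B3LYP-D3(BJ)/def2-SVP; what is compared throughout is the electronic reaction energy in the gas phase; reaction energies are ranked with their signs, the more negative being the lower, and not ranked at 1.0 kcal/mol or less apart; both reaction energies are defined alike: the difference between the reactant and the product, each at its lowest located minimum, with the left-hand side subtracted. The 4-fluorophenyl member's reaction energy at M06-2X/def2-TZVP amounts to 4.9 kcal/mol, the propanoyl member's to 1.7 kcal/mol; the difference comes to 3.2 kcal/mol, and the lower value belongs to the propanoyl member. At ωB97M-V/def2-TZVP the reaction energy of the 4-fluorophenyl member is 4.2 kcal/mol and that of the propanoyl member 1.8 kcal/mol: a difference of 2.4 kcal/mol, and the propanoyl member lies lower. Subtracting the 4-fluorophenyl member's reaction energy from the propanoyl member's gives the energy of a formal exchange: the propanoyl member's reaction forwards, the 4-fluorophenyl member's backwards. The step from M06-2X/def2-TZVP to ωB97M-V/def2-TZVP changes the reaction energy of the 4-fluorophenyl member by -0.7 kcal/mol and that of the propanoyl member by +0.1 kcal/mol; the difference was -3.2 kcal/mol and becomes -2.4 kcal/mol: a change of 0.8 kcal/mol. For this class the count runs over 245 pairs, which draw on 186 reactions: the median sizes are 0.5 kcal/mol for the shift of a reaction energy and 0.2 kcal/mol for the change of a difference; in eight pairs out of ten the change stays at 0.6 kcal/mol or less; 123 pairs can be ranked at M06-2X/def2-TZVP, and at ωB97M-V/def2-TZVP the ranking is unchanged in 99, reversed in none and lost, as too close, in 24; that count includes this pair. For a pair of the class that was not counted, take the difference as it stands at M06-2X/def2-TZVP and use that value at ωB97M-V/def2-TZVP: eight pairs out of ten stay within 0.6 kcal/mol; of the 123 ranked pairs the ranking survives in 99; single reaction energies are shifted at least twice as much, 0.5 kcal/mol against 0.2 kcal/mol in the median; the 0.6 kcal/mol reflects how the differences scatter, not how accurate either level is. This pair's own difference changes by 0.8 kcal/mol between the two settings, outside the rule's 0.6 kcal/mol; at M06-2X/def2-TZVP as at ωB97M-V/def2-TZVP, the lower reaction energy belongs to the propanoyl member.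

How often such an estimate holds was counted on some computed cases of the class; for further cases it may hold less often.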